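`O=[N+]([O-])[C:10]1=[CH:9][CH2:5][S:7](=O)(=O)[CH2:3][CH:8]=[CH:6]1>>O=[N+]([O-])/[C:10]([CH:9]=[CH2:5])=[CH:6]/[CH:8]=[CH2:3].O=[S:7]=O`

`N#Cc1cccc([C:10]2=[CH:9][CH2:5][S:7](=O)(=O)[CH2:3][CH:8]=[CH:6]2)c1>>N#Cc1cccc(/[C:10]([CH:9]=[CH2:5])=[CH:6]/[CH:8]=[CH2:3])c1.O=[S:7]=O`

Taken from left to right as drawn, each of the two reactions is a cheletropic loss of sulfur dioxide from a 2,7-dihydrothiepine 1,1-dioxide to a hexa-1,3,5-triene whose middle double bond is cis along the chain.

The nitro member and the 3-cyanophenyl member share one ring skeleton and one inorganic product. The left-hand side of each holds a single molecule, built on a seven-membered ring of six carbon atoms and one sulfur atom, and the sulfur atom carries two oxygen atoms. In this ring, S7 is bonded to the methylene carbons C5 and C3, and the drawn double bonds are C9-C10 and C6-C8. The right-hand side of each holds two molecules: sulfur dioxide, made up of S7 and its two oxygen atoms, and an open chain of six carbon atoms, in the sequence C5, C9, C10, C6, C8, C3. The bonds C5-S7 and C3-S7 break. C5-C9, C10-C6 and C8-C3 each rise to a double bond, while C9-C10 and C6-C8 each drop to a single bond.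

The one group that is changed stands on C10: a nitro group, bonded through its nitrogen atom, in the nitro member, and a 3-cyanophenyl group, bonded through a ring carbon, in the 3-cyanophenyl member, with its cyano group meta to that bond. C10 is itself an atom whose bonds change, through C9-C10 and C10-C6. It has no bond to S7, and C9 stands between it and C5. On the right-hand side the group remains on C10, between C9 and C6 of the chain.

A difference of 1.0 kcal/mol or less is too close to call; above that, the lower reaction energy is the more negative or less positive one; reactants and products keep the structures optimised at B3LYP-D3(BJ)/def2-SVP, at whichever level their energy is computed; right-hand side less left-hand side, taken between the separate, relaxed molecules of the two sides: that is either member's reaction energy; the reaction energies compared are electronic ones, for the gas phase.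

At B3LYP-D3(BJ)/def2-SVP, 12.0 kcal/mol is computed as the reaction energy of the nitro member, 13.1 kcal/mol as that of the 3-cyanophenyl member; the nitro member's reaction energy is the lower of the two, by 1.1 kcal/mol.

For the reaction energy at B3LYP-D3(BJ)/def2-TZVP the calculation returns 16.2 kcal/mol for the nitro member and 16.5 kcal/mol for the 3-cyanophenyl member; neither is named as the lower, since 0.3 kcal/mol is too close to call.

Run the 3-cyanophenyl member's reaction forwards and the nitro member's backwards, on paper: the energy of that exchange is the 3-cyanophenyl member's reaction energy less the nitro member's.

As the level changes, the nitro member's reaction energy shifts by +4.2 kcal/mol, the 3-cyanophenyl member's by +3.4 kcal/mol; that takes the difference from +1.1 kcal/mol to +0.3 kcal/mol: a change of 0.8 kcal/mol.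

For this class the count runs over 128 pairs, which draw on 92 reactions: 0.4 kcal/mol is the median size of a difference's change, 3.4 kcal/mol that of a reaction energy's shift; in eight pairs out of ten the change is 0.8 kcal/mol or less; ranking is possible at B3LYP-D3(BJ)/def2-SVP for 82 pairs: at B3LYP-D3(BJ)/def2-TZVP the ranking comes out the same in 71, opposite in none, too close to call in 11; this pair is one of the pairs counted for the class.

For one more pair from the class, the difference at B3LYP-D3(BJ)/def2-TZVP can be put equal to the one at B3LYP-D3(BJ)/def2-SVP, a rule that is off by 0.8 kcal/mol or less eight times out of ten; the lower member stays the lower in 71 of 82 pairs that can be ranked; a difference changes by 0.4 kcal/mol in the median, a reaction energy on its own shifts by 3.4 kcal/mol: at least twice as much; the counts compare one setting with the other and give no verdict on either level.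

Carried over unchanged, this pair's difference would be off by 0.8 kcal/mol, within the 0.8 kcal/mol allowed; the nitro member lies lower at B3LYP-D3(BJ)/def2-SVP, while at B3LYP-D3(BJ)/def2-TZVP no lower member can be named.

How often such an estimate holds was counted on some computed cases of the class; for further cases it may hold less often.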